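The bonds at stake in `C1CC1[C:2]1=[CH:5][CH2:8][CH2:3]1>>C1CC1[C:2]([CH:5]=[CH2:8])=[CH2:3]` are C3-C8, C3-C2, C5-C8 and C2-C5. C3-C8 breaks, and it is the one bond in the step that is lost; no new bond forms between atoms that were apart. C3-C2 rises to a double bond, C5-C8 rises to a double bond, and C2-C5 drops to a single bond.

Now the starting material, `[CH:5]1=[C:2](C2CC2)[CH2:3][CH2:8]1`, atom by atom. It is a cyclobutene: a four-membered carbon ring that runs C2, C5, C8, C3 and back to C2, with its double bond between C2 and C5. C2 carries the cyclopropyl group, C5 carries one hydrogen, and C8 and C3 are methylene carbons joined to each other. Cut C3-C8 and the ring is open: the four carbons now make a chain, C3, C2, C5, C8.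

The bookkeeping with curly arrows is short. The pair of electrons from C3-C8 swings over to C5-C8, and the pair from the old double bond swings over to C3-C2. That is two pairs in all, and every carbon still has four bonds.

The product, `[CH2:8]=[CH:5][C:2](=[CH2:3])C1CC1`, is a diene with two double bonds, C3-C2 and C5-C8, joined through the single bond C2-C5. C3 and C8 are its two methylene ends. The cyclopropyl group rides along on C2, and none of the bonds of its three-membered ring changes in this step. For a chemist who wants that diene, one thing remains to settle: how high is the barrier to opening the ring?

No structure was relaxed in a solvent: each number there rests on single points at the gas-phase geometries and is set against the gas phase; energies are electronic, at B3LYP-D3(BJ)/def2-SVP, the barrier counted from the minimum at the reactant end of the path; 0.5 kcal/mol or less counts as about the same. For breaking C3-C8 the calculation gives a barrier of 35.7 kcal/mol in the gas phase. Acetonitrile lowers the barrier by 0.2 kcal/mol in the conductor-like model and raises it by 0.8 kcal/mol in SMD: the first counts as about the same as in the gas phase. Toluene lowers the barrier by 0.2 kcal/mol in the conductor-like model and raises it by 1.0 kcal/mol in SMD: the first counts as about the same as in the gas phase. Acetonitrile and toluene leave the barrier about where the other does, 0.0 kcal/mol apart, both in the conductor-like model. By charge is meant the IAO charge. The labelled atoms are the four ring carbons as drawn, C2, C3, C5 and C8: at them C3-C8 breaks, C3-C2 and C5-C8 rise to double bonds, and C2-C5 drops to a single bond. At the transition state the labelled atoms bear about as much charge, signs aside, as at the reactant end of the path. Take 100 steps computed alike whose labelled atoms bear about as much charge, signs aside, at the transition state: acetonitrile in the conductor-like model lowers the barrier in 51 of them, leaves it about the same in 33 and raises it in 16; this step is among the 33 with about the same barrier; in SMD acetonitrile raises this step's barrier.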